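Question: for the step `N[NH:5][C:7](=O)C[NH:8][CH:2]=O>>O=[C:7]1C[NH:8]1.N[NH:5][CH:2]=O`, say which bonds change, how the path runs from the reactant end to the product end, and where its top lies and what it costs.

The reactant `N[NH:5][C:7](=O)C[NH:8][CH:2]=O` is an open chain. N5 is a nitrogen of the hydrazide end: it carries one hydrogen, an amino group and the carbonyl carbon C7. C7 is joined through a methylene group to N8. N8 carries one hydrogen and the formyl carbon C2, which bears a hydrogen and a doubly bonded oxygen. The products are `O=[C:7]1C[NH:8]1`, a ring of three atoms made of the carbonyl carbon, the methylene carbon and the nitrogen, and `N[NH:5][CH:2]=O`, in which the formyl group sits on the hydrazine nitrogen. Four bonds are involved. N5-C2 forms and N8-C7 forms; N8-C2 breaks and N5-C7 breaks. The two nitrogens exchange their carbonyl carbons, and the reacting atoms make up a ring of four atoms at the transition state.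

What would one expect from the drawings alone? The forecaster judged the two halves of the exchange to be very unequal. It reasoned that N5 adding to the small formyl carbon would be the easy half, whereas N8 closing a small ring that carries a carbonyl group would be the costly half. The easy half was therefore expected to go ahead, so that N8-C2 should give way while N5-C7 would still be intact. The forecaster pictured N8 swinging onto C7 and expelling N5 only afterwards, which would make two stages through one saddle point. It expected the saddle point to be late, since the ring closure was thought to govern it. For the barrier the forecaster argued that both nitrogens should be poor nucleophiles, that both carbonyl carbons should be deactivated and that no catalyst would help. A very high value was therefore expected.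

Two conventions come before the numbers. For the energies, unless something else is named, an energy here is an electronic energy at B3LYP-D3(BJ)/def2-SVP in the gas phase, and a barrier is counted from the minimum at the reactant end of the path. For the bonds, by bond order is meant the Wiberg bond order in the IAO basis.

Near the middle of the path all four distances of the reacting ring deserve a look: at 51% of the stretch of the path in which the bonds change the electronic energy at B3LYP-D3(BJ)/def2-SVP in the gas phase is 75.7 kcal/mol above the minimum at the reactant end of the path, with N5-C2 at 1.62 Å (bond order 0.70), N8-C7 at 1.64 Å (0.60), N8-C2 at 1.79 Å (0.55), N5-C7 at 1.60 Å (0.72). Where does the top lie relative to this point? The calculation finds that the transition state comes at 57% of the stretch of the path in which the bonds change. There, N5-C2 and N8-C7 are about equally far along at the transition state, and at the transition state, N8-C2 is further along than N5-C7.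

On the position of the saddle point, the blind forecast that the transition state would be late does not hold: judged by how far the bond changes have come, the transition state is central. The forecast that the path would run in two stages does not hold: the path has a single stage. Turning to the sequence of the two breaking bonds: the forecast that N8-C2 would change before N5-C7 along the path has the numbers leaning in its favour: they put N8-C2 ahead, though not by enough on every measure for a firm call.

What remains is to see where the atoms stand once the two fragments have taken shape. The ring nitrogen and the formyl carbon are the pair to watch, along with N5 and C7: at 99% of the stretch of the path in which the bonds change the electronic energy at B3LYP-D3(BJ)/def2-SVP in the gas phase is 54.1 kcal/mol above the minimum at the reactant end of the path, with N5-C2 at 1.37 Å (bond order 1.19), N8-C7 at 1.36 Å (1.13), N8-C2 at 2.71 Å (0.01), N5-C7 at 2.50 Å (0.05).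

How high is the top itself? The path's own level yields a barrier of 77.3 kcal/mol in electronic energy above the minimum at the reactant end of the path at B3LYP-D3(BJ)/def2-SVP in the gas phase. A single-point energy on the same geometries gives a barrier of 76.5 kcal/mol in electronic energy above the minimum at the reactant end of the path at ωB97M-V/def2-TZVP//B3LYP-D3(BJ)/def2-SVP in the gas phase. As to the height, the blind forecast of 65.0 kcal/mol for the barrier in electronic energy above the minimum at the reactant end of the path at B3LYP-D3(BJ)/def2-SVP in the gas phase was 12.3 kcal/mol too low.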